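`C[C:2](C)=[CH2:3].O=[CH:6][NH:4]O`

The ring of atoms in which the bonds change has four members at the saddle point, C2, C3, N4 and C6, and the step is drawn as `C[C:2](C)=[CH2:3].O=[CH:6][NH:4]O>>C[C:2](C)([CH:6]=O)[CH2:3][NH:4]O`. The steps classed with this one are steps that start from two molecules, taken from a public data set and computed anew; they share one pattern of bonds with it: a carbon-carbon bond forms, a carbon-nitrogen bond forms, a carbon-nitrogen bond breaks and a carbon-carbon double bond becomes a single bond. For the class it counts which bonds change and which of them share an atom, nothing else in the molecules; no member has more than 10 non-hydrogen atoms. One molecule is isobutene, `[CH2:3]=[C:2](C)C`. Its double bond joins C2, which bears two methyl groups, to C3, a methylene end with two hydrogens. The other molecule is a formamide with a hydroxyl group on its nitrogen, `O=[CH:6][NH:4]O`. Its carbonyl carbon C6 bears one hydrogen and a doubly bonded oxygen and is singly bonded to N4, and N4 bears one hydrogen and the hydroxyl group. In this step N4-C6 breaks. C2-C6 forms, joining the carbonyl carbon to the substituted end of the alkene, and C3-N4 forms, joining the nitrogen to the methylene end. C2-C3 drops to a single bond. In the product, `C[C:2](C)([CH:6]=O)[CH2:3][NH:4]O`, C2 has four carbon neighbours: two methyl groups, C3 and the formyl carbon C6. C3 now bears N4, which has its hydrogen and its hydroxyl group. In this class two molecules meet at the saddle point; level, geometries and harmonic frequencies: B3LYP-D3(BJ)/def2-SVP, gas phase; both barriers count from the separated molecules. Vibrations keep half a quantum each even at absolute zero: the zero-point energy; its change on the way to the saddle point goes into the barrier. This step's barrier goes from 44.4 kcal/mol in electronic energy to 46.1 kcal/mol with zero-point energy: by +1.7 kcal/mol. The class is counted over 210 steps: their median correction is +1.1 kcal/mol, and four in five of them fall between +0.3 kcal/mol and +1.9 kcal/mol; the step told here lies inside that range. A margin of 0.8 kcal/mol around the electronic barrier plus 1.1 kcal/mol took in at least four in five of these steps: keep it for a further step. Checked on this step itself: 45.5 kcal/mol from the rule, 46.1 kcal/mol from the calculation, a distance of 0.6 kcal/mol, inside the margin.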